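`C[C@H:2]([CH3:3])[N+:9](C)(C)[O-:8]`

Two methyl groups and the oxygen O8 sit on N9 in `C[C@H:2]([CH3:3])[N+:9](C)(C)[O-:8]>>C[CH:2]=[CH2:3].C[N:9](C)[OH:8]`, and C2, the carbon bonded to N9, carries a further methyl group and C3, a methyl carbon that holds H3.

The step drawn here, read from left to right, is a Cope elimination.

What stands on each side? The left side is one molecule, the amine oxide `C[CH:2]([CH3:3])[N+:9](C)(C)[O-:8]`, with a formal positive charge on N9 and a formal negative charge on O8. The right side has two molecules, propene `C=CC` and dimethylhydroxylamine `CN(C)O`, and neither carries a formal charge.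

Which bonds are gone? C2-N9 breaks, and H3-C3 breaks.

Which bonds are new? H3 passes from C3 to O8, and H3-O8 forms. C3-C2 rises to a double bond. In propene, C2 holds the methyl group and C3 is a methylene end.

The geometries come from B3LYP-D3(BJ)/def2-SVP and stay the same at both levels; electronic energies in the gas phase are used throughout; reaction energies are differences between the separate, relaxed molecules of the two sides.

The reaction energy of this step is 6.8 kcal/mol at B3LYP-D3(BJ)/def2-SVP, 4.8 kcal/mol at B3LYP-D3(BJ)/def2-TZVP: a shift of -2.0 kcal/mol.

Within the class, over 61 counted steps, the shift has its median at -3.0 kcal/mol; -4.3 kcal/mol to -2.0 kcal/mol holds eight of ten; this step, not one of those counted, lies at the upper end of that span.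

On a further step of the class, its reaction energy at B3LYP-D3(BJ)/def2-SVP less 3.0 kcal/mol stands for the one at B3LYP-D3(BJ)/def2-TZVP, give or take 1.3 kcal/mol (how far the span above reaches from its median); that margin is on the change of level alone.

Worked on this step, 6.8 kcal/mol less 3.0 kcal/mol makes 3.8 kcal/mol; the calculation at B3LYP-D3(BJ)/def2-TZVP has 4.8 kcal/mol, 1.0 kcal/mol away, inside the margin.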